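What does the step `CC[n:4]1[n:6][cH:3][n:1][n:8]1>>CC[N-:4][N+:6]#[CH:3].[N:1]#[N:8]` do to its five-membered ring, and how high is its barrier?

Two bonds have to break, C3-N1 and N4-N8, and no bond forms between atoms that were apart. C3-N6, N8-N1 and N6-N4 remain as links between the same atoms. Of the five ring bonds, then, two are lost and three remain.

The reactant `CC[n:4]1[n:6][cH:3][n:1][n:8]1` shows how this divides the ring. Going round from the nitrogen that bears the ethyl group, the ring atoms are N4, N6, C3, N1 and N8, and N8 is bonded back to N4. C3 is the one carbon of the ring and carries the one ring hydrogen; the other four ring atoms are nitrogens.

Cutting C3-N1 and N4-N8 separates the ring into two fragments. One fragment holds N1 and N8, the neighbouring nitrogens that stand between C3 and N4 in the ring. They leave as `[N:1]#[N:8]`, and N8-N1 is drawn there as a triple bond.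

The other fragment holds N4, N6 and C3 as an open chain, `CC[N-:4][N+:6]#[CH:3]`. The ethyl group stays on N4 and the hydrogen stays on C3. In this chain C3-N6 is drawn as a triple bond, N6 bears a formal positive charge and N4 bears a formal negative charge. The reactant as drawn has no formal charge on any atom, and the two formal charges of the open chain cancel. Neither carbon of the ethyl group bears a label, and none of its bonds stands among those that change.

Now the height of the barrier between the closed ring and the two fragments.

Each number in a solvent rests on single points at the gas-phase geometries, in electronic energy at B3LYP-D3(BJ)/def2-SVP, and is set against the gas phase; the barrier is counted from the minimum at the reactant end of the path; up to 0.5 kcal/mol counts as about the same.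

The calculation finds a barrier of 46.1 kcal/mol in the gas phase.

In the conductor-like model acetonitrile raises the barrier by 3.3 kcal/mol and toluene raises it by 1.8 kcal/mol.

In SMD acetonitrile raises the barrier by 5.0 kcal/mol and toluene raises it by 3.4 kcal/mol.

For acetonitrile SMD leaves the barrier 1.7 kcal/mol above the conductor-like model's, the larger of the two gaps between the models.

By charge is meant the IAO charge.

The labelled atoms are the five ring atoms as drawn, N4, N6, C3, N1 and N8; at them C3-N1 and N4-N8 break, while C3-N6, N8-N1 and N6-N4 change their bond order.

At the transition state the labelled atoms bear 0.35 e less charge, signs aside, than at the reactant end of the path.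

Of every 100 steps computed alike whose labelled atoms bear over 0.10 e less charge, signs aside, at the transition state, acetonitrile in the conductor-like model lowers the barrier in 31, leaves it about the same in 35 and raises it in 34: this step is one of the 34 with the higher barrier; in SMD acetonitrile raises this step's barrier.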